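Look at what the drawing gives you: `C[C:5](C)=[N+:4]=[N-:8].Fc1ccc(C[C:6]#[CH:1])cc1>>C[C:5]1(C)[N:4]=[N:8][C:6](Cc2ccc(F)cc2)=[CH:1]1`. C5 carries two methyl groups and is bonded to N4, which is bonded to the terminal N8. On the other partner, C1 is the alkyne end with its one hydrogen. C6 carries a methylene group, and that group joins a ring bearing fluorine. Which bonds must form? C5-C1 and N8-C6 form, and the product has a five-membered ring. C5-N4 drops to a single bond and C1-C6 drops to a double bond. As drawn, from left to right, this step is a 1,3-dipolar cycloaddition of a diazo compound to an alkyne.

What would you reason from this alone? The forecaster reasoned that the two methyl groups would make C5 more nucleophilic. It reasoned that the alkyne would have no group to polarize it. The forecaster expected C5 to pay a cost for rehybridizing in the transition state. The forecaster expected a strongly exothermic step from trading pi bonds for two new sigma bonds. It thought that the quaternary carbon would add a small cost.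

Now to the calculation, and first a convention: unless the sentence names something else, read every energy as electronic energy at ωB97M-V/def2-TZVP on geometries from B3LYP-D3(BJ)/def2-SVP in the gas phase and every barrier as measured from the separated molecules. How high is the climb? The calculation gives a barrier that comes to 12.0 kcal/mol in electronic energy above the separated molecules at ωB97M-V/def2-TZVP//B3LYP-D3(BJ)/def2-SVP in the gas phase. On that height, the blind forecast of 13.0 kcal/mol for the barrier in electronic energy above the separated molecules at ωB97M-V/def2-TZVP//B3LYP-D3(BJ)/def2-SVP in the gas phase was 1.0 kcal/mol too high, which counts as a hit.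

Where do you start counting? The separated molecules give one zero, and the complex of the two partners gives another. Move the zero and you read a barrier that comes to 19.1 kcal/mol in electronic energy above the complex of the two partners at ωB97M-V/def2-TZVP//B3LYP-D3(BJ)/def2-SVP in the gas phase. How far apart do the two zeros lie? Counted from the complex of the two partners the barrier in electronic energy at B3LYP-D3(BJ)/def2-SVP in the gas phase is 9.1 kcal/mol higher than counted from the separated molecules. The depth of the complex is no sharp number here: in a double-zeta basis close partners borrow each other's basis functions, and that lowers both the complex and the transition state by a few kcal/mol against the separated molecules.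

Now keep the geometries and change the method. On the geometries optimised at B3LYP-D3(BJ)/def2-SVP, the saddle point's and those of the minima on both sides, the barrier in electronic energy above the separated molecules in the gas phase comes to 9.0 kcal/mol at B3LYP-D3(BJ)/def2-SVP, 11.6 kcal/mol at M06-2X/6-311+G(d,p), 11.2 kcal/mol at M06-2X/6-31G(d), 12.1 kcal/mol at ωB97X-D/def2-SVP and 12.0 kcal/mol at ωB97M-V/def2-TZVP. Read the shifts one at a time. With B3LYP-D3(BJ)/def2-SVP as the reference, M06-2X/6-311+G(d,p)//B3LYP-D3(BJ)/def2-SVP gives a barrier, counted from the separated molecules, that is 2.6 kcal/mol higher, in electronic energy in the gas phase. Next, with B3LYP-D3(BJ)/def2-SVP as the reference, M06-2X/6-31G(d)//B3LYP-D3(BJ)/def2-SVP gives a barrier, counted from the separated molecules, that is 2.2 kcal/mol higher, in electronic energy in the gas phase. Last, with B3LYP-D3(BJ)/def2-SVP as the reference, ωB97X-D/def2-SVP//B3LYP-D3(BJ)/def2-SVP gives a barrier, counted from the separated molecules, that is 3.1 kcal/mol higher, in electronic energy in the gas phase.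

Where does the step lead? The step has a reaction energy of -53.9 kcal/mol in electronic energy between the minima at the two ends of the path at ωB97M-V/def2-TZVP//B3LYP-D3(BJ)/def2-SVP in the gas phase. You also get a reaction energy of -48.5 kcal/mol in electronic energy between the minima at the two ends of the path at B3LYP-D3(BJ)/def2-SVP in the gas phase. The calculation reaches a reaction energy of -61.0 kcal/mol in electronic energy between the separate, relaxed molecules of the two sides at ωB97M-V/def2-TZVP//B3LYP-D3(BJ)/def2-SVP in the gas phase. The blind forecast of -45.0 kcal/mol for the reaction energy in electronic energy between the separate, relaxed molecules of the two sides at ωB97M-V/def2-TZVP//B3LYP-D3(BJ)/def2-SVP in the gas phase was 16.0 kcal/mol too high.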